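How high is the barrier of the step `COC[C:7][N:4](C)C.CC[SiH3:8]>>CC[SiH2:8][C@@H:7](COC)[N:4](C)C`, and which of its quoted values belongs to which kind of energy and which starting point?

Two new bonds have to be made, C7-Si8 and C7-H8, and one has to be broken, Si8-H8. C7 has two bonds drawn, one to N4, which carries two methyl groups, and one to the methylene carbon that bears the methoxy group. Si8 carries an ethyl group and three hydrogens, H8 among them. The step drawn here, read from left to right, is an insertion of a singlet carbene into the Si-H bond of a hydrosilane.

Two things are open. How high does the saddle point between the two ends of the path stand, and what becomes of that height when the kind of energy or the zero of the count is changed?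

What follows is electronic energy at ωB97M-V/def2-TZVP on geometries from B3LYP-D3(BJ)/def2-SVP in the gas phase, with each barrier counted from the separated molecules, wherever nothing else is named. The step then has a barrier that comes to 4.5 kcal/mol in electronic energy above the separated molecules at ωB97M-V/def2-TZVP//B3LYP-D3(BJ)/def2-SVP in the gas phase.

This value is the start of a ladder of energy kinds. Its next rung brings a barrier that comes to 5.9 kcal/mol in electronic energy with zero-point energy above the separated molecules at ωB97M-V/def2-TZVP//B3LYP-D3(BJ)/def2-SVP in the gas phase. The rung after it gives a barrier that comes to 5.4 kcal/mol in enthalpy above the separated molecules at ωB97M-V/def2-TZVP//B3LYP-D3(BJ)/def2-SVP in the gas phase.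

The next rung is the quantity that enters the rate constant in transition state theory, the difference between the transition state and the starting state of the count at a given temperature and pressure.

On that scale the step has a barrier that comes to 18.4 kcal/mol in free energy (harmonic, 1 atm) above the separated molecules at ωB97M-V/def2-TZVP//B3LYP-D3(BJ)/def2-SVP in the gas phase. The low modes can be handled in a second way, which gives a barrier that comes to 19.0 kcal/mol in free energy (low modes after Grimme, 1 atm) above the separated molecules at ωB97M-V/def2-TZVP//B3LYP-D3(BJ)/def2-SVP in the gas phase. The standard state is the last choice on the ladder. Changing it gives a barrier that comes to 16.5 kcal/mol in free energy (harmonic, 1 M) above the separated molecules at ωB97M-V/def2-TZVP//B3LYP-D3(BJ)/def2-SVP in the gas phase. With both changes in place, the step has a barrier that comes to 17.1 kcal/mol in free energy (low modes after Grimme, 1 M) above the separated molecules at ωB97M-V/def2-TZVP//B3LYP-D3(BJ)/def2-SVP in the gas phase.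

The count has a second choice, its zero. With the other zero the step has a barrier that comes to 9.2 kcal/mol in electronic energy above the complex of the two partners at ωB97M-V/def2-TZVP//B3LYP-D3(BJ)/def2-SVP in the gas phase. The same zero gives a barrier that comes to 13.4 kcal/mol in free energy (harmonic, 1 atm) above the complex of the two partners at ωB97M-V/def2-TZVP//B3LYP-D3(BJ)/def2-SVP in the gas phase.

How far apart do the two zeros lie? Counted from the complex of the two partners the barrier in electronic energy at B3LYP-D3(BJ)/def2-SVP in the gas phase is 5.9 kcal/mol higher than counted from the separated molecules. One caution: in a basis of this size each partner borrows the other's basis functions once the two are close, which lowers the complex and the transition state by a few kcal/mol against the separated molecules (basis-set superposition).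

Where does the step lead? It ends in `CC[SiH2:8][C@@H:7](COC)[N:4](C)C`, where C7 carries Si8, the former H8, N4 and the methylene carbon. The step has a reaction energy of -50.0 kcal/mol in electronic energy between the minima at the two ends of the path at ωB97M-V/def2-TZVP//B3LYP-D3(BJ)/def2-SVP in the gas phase. The same path shows a reaction energy of -49.3 kcal/mol in electronic energy between the minima at the two ends of the path at B3LYP-D3(BJ)/def2-SVP in the gas phase.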